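The question is which bonds change in this step, and what two kinds of calculation give for its barrier. Read from the structures, the reacting atoms carry their groups as follows: `CC/[C:1](=[N:8]\C1CC1)[N:7](C)[C:6](C)=O>>CC/[C:1]([N:8](C1CC1)[C:6](C)=O)=[N:7]\C`. The step drawn here, read from left to right, is a 1,3-shift of an acyl group between the two nitrogens of an amidine. In the reactant, C1 is the amidine carbon: it bears an ethyl group, a double bond to N8 and a single bond to N7. N8 carries a cyclopropyl group. N7 carries a methyl group and the acetyl group, whose carbonyl carbon is C6; C6 bears a methyl group and a double-bonded oxygen. In the step, C6-N7 breaks and C6-N8 forms, which passes the acetyl group from N7 to N8. N7-C1 rises to a double bond and C1-N8 drops to a single bond. In the product, N8 bears the acetyl group, the cyclopropyl group and C1 through single bonds, and N7 bears the methyl group and its new double bond to C1. Barriers from the reactant at its lowest located minimum, in electronic energy, in the gas phase, on geometries optimised at B3LYP-D3(BJ)/def2-SVP. Between M06-2X/def2-TZVP and ωB97M-V/def2-TZVP this step's barrier moves by -2.2 kcal/mol: from 33.5 kcal/mol to 31.3 kcal/mol. Its class, 86 steps computed alike, has a median of -1.8 kcal/mol for that change, with eight of ten from -2.2 kcal/mol to -1.4 kcal/mol: this step lies at the lower edge of that span. The ωB97M-V/def2-TZVP barrier of a next step computed alike is estimated from its M06-2X/def2-TZVP barrier by adding the class's median, and 0.4 kcal/mol is the allowance: in the class itself that held for eight of ten or more of the steps. Taken as it is, this step's barrier at M06-2X/def2-TZVP misses the one at ωB97M-V/def2-TZVP by 2.2 kcal/mol; the sum with the median is 31.7 kcal/mol, 0.4 kcal/mol the distance left: within the allowance. This step does not belong to the 86 steps counted.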